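Which bonds have to be made and broken in `[BH3-:1][NH3+:6].c1ccc(/[N:8]=[CH:9]/C2CC2)cc1>>[BH2:1][NH2:6].c1ccc([NH:8][CH2:9]C2CC2)cc1`, and how high is the barrier of this step?

Two bonds have to be made, H6-N8 and H1-C9, and two have to be broken, H6-N6 and B1-H1. As drawn, from left to right, this step is a transfer of two hydrogens from an amine borane to an imine.

Take the amine borane. B1 and N6 are joined to each other, and each of them carries three hydrogens. As drawn, B1 has a formal negative charge and N6 a formal positive one. Of the three hydrogens on boron, H1 is the one that changes its partner; of the three on nitrogen, H6 is the one that changes its partner. These two hydrogens start on neighbouring atoms, one at each end of the B1-N6 link.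

Now the imine. N8 and C9 are joined by a double bond. N8 has one further substituent, a phenyl ring of six carbons. C9 carries a hydrogen of its own and a cyclopropyl group, a three-membered carbon ring. Both rings stay as drawn in the reaction.

H6 goes to the nitrogen end of the double bond, N8, and H1 goes to the carbon end, C9. C9-N8 drops to a single bond. In the amine, N8 now bears the former H6, and C9 is a methylene carbon bearing the former H1 and its own hydrogen. On the other side, B1 and N6 bear two hydrogens each and carry no formal charge, and their link is drawn as a single bond on both sides of the arrow.

Barriers from the separated molecules, in electronic energy, in the gas phase, on geometries optimised at B3LYP-D3(BJ)/def2-SVP. Between B3LYP-D3(BJ)/def2-SVP and ωB97M-V/def2-TZVP this step's barrier moves by +7.7 kcal/mol: from 3.5 kcal/mol to 11.2 kcal/mol. Over 52 steps of the class, computed alike, that change has a median of +7.1 kcal/mol; its middle eight tenths run from +6.5 kcal/mol to +8.6 kcal/mol: this step lies inside that span. In eight of ten or more of these steps the class's median, added to the barrier at B3LYP-D3(BJ)/def2-SVP, gave the barrier at ωB97M-V/def2-TZVP to within 1.5 kcal/mol: on a next step of the class computed alike allow for that much. For this step too the sum came within the allowance: 10.6 kcal/mol, 0.6 kcal/mol from its barrier at ωB97M-V/def2-TZVP; with nothing added the two barriers lie 7.7 kcal/mol apart; this step is one of the 52 steps counted.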